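`COC[C:9](=[C:7]=[O:3])[C:8](C)=[O:5].C1C[C:6](=[O:10])C1`

Look at O5, C6, C7 and O10: which bonds have to be made and broken between them, and what becomes of C8 and C9? You read the answer from the structures: `COC[C:9](=[C:7]=[O:3])[C:8](C)=[O:5].C1C[C:6](=[O:10])C1>>COC[C:9]1=[C:8](C)[O:5][C:6]2(CCC2)[O:10][C:7]1=[O:3]`. The step drawn here, read from left to right, is a [4+2] cycloaddition of an alpha-oxoketene with a carbonyl compound to a 1,3-dioxin-4-one.

Start on the left, where you have two molecules. The first is a ketene whose chain runs C9, C7, O3. C9 carries a methoxymethyl group and an acetyl group; the acetyl carbonyl is O5 on C8, and C8 also bears a methyl group. The second molecule is cyclobutanone, a ring of four carbons. Its carbonyl carbon is C6, and its carbonyl oxygen is O10.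

Now the right side, which is a single molecule. What is new there? O5-C6 forms, joining the acetyl oxygen to the carbonyl carbon of cyclobutanone. C7-O10 forms as well, joining the ketene carbon to the other oxygen.

And what is gone? No pair of atoms comes apart; what you lose are double bonds. C6-O10 drops to a single bond, O5-C8 drops to a single bond, and C9-C7 drops to a single bond. C8-C9 rises to a double bond.

What does the product look like? It is a spiro compound, in which a ring of six atoms and a ring of four carbons share one carbon. C6 is that shared carbon, and it carries O5 and O10. C7 stands in the larger ring as a carbonyl carbon with O3.

The class is one in which two molecules become one; everything here is at B3LYP-D3(BJ)/def2-SVP in the gas phase, the geometries and harmonic frequencies too; the two reaction energies told here are taken between the separate, relaxed molecules of the two sides, as the product side's energy less the reactant side's. A correction of +4.9 kcal/mol leads from this step's reaction energy of -30.6 kcal/mol in electronic energy to -25.7 kcal/mol with zero-point energy. The correction is a change in zero-point energy, the energy that every vibration keeps even at absolute zero: two molecules end as one, so free motion has turned into further vibrations, and the product side holds more zero-point energy. Taking every class together, over 22,029 computed steps in which two molecules become one, none larger than 28 non-hydrogen atoms, around a median of +4.5 kcal/mol, four in five of the corrections lie from +3.4 kcal/mol to +5.6 kcal/mol; for a similar step of a class not counted here: add 4.5 kcal/mol to its electronic reaction energy; margin 1.1 kcal/mol. That margin comes from the classes counted, most of them cycloadditions, and holds less often outside them. Within the class, over 473 counted steps, the correction has its median at +5.1 kcal/mol; +4.4 kcal/mol to +6.4 kcal/mol holds four of five; the step told here stands inside that range. With the class known, add 5.1 kcal/mol to a further step's electronic reaction energy to get the one with zero-point energy, with a margin of 1.3 kcal/mol, that range's farthest reach from its median; such a margin covers the correction alone and says nothing of how accurate either reaction energy is. Here the rule by the count of molecules yields -26.1 kcal/mol and the calculation -25.7 kcal/mol: a gap of 0.4 kcal/mol, inside that rule's margin of 1.1 kcal/mol. With the class's median instead, -30.6 kcal/mol plus 5.1 kcal/mol makes -25.5 kcal/mol, 0.2 kcal/mol away from the computed -25.7 kcal/mol, inside the class's margin of 1.3 kcal/mol; the nearer estimate is the class's.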